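Start with what the drawing of the reaction, `C/[N+:3]([CH2-:8])=[CH:5]\C#N.C[CH:6]=[CH2:1]>>C[N:3]1[CH2:8][CH2:1][C@H:6](C)[C@@H:5]1C#N`, can vouch for. The ylide `[CH2-:8]/[N+:3](C)=[CH:5]/C#N` carries a methyl group on N3, a cyano group on C5 and only hydrogens on C8. The alkene has a bare methylene end, C1, and a substituted end, C6. In `[CH2:1]=[CH:6]C` C6 carries a methyl group, and in `[CH2:1]=[CH:6]C(F)(F)C(F)(F)F` it carries a pentafluoroethyl group. That group is the one change in the pair. It stands directly on a reacting atom: two bonds form, C5-C6 and C8-C1, and C6 is one end of C5-C6. Each product, `C[C@H]1CCN(C)[C@H]1C#N` and `CN1CC[C@H](C(F)(F)C(F)(F)F)[C@@H]1C#N`, contains a five-membered ring. Both calculations concern the endo transition state.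

What can the structures alone offer about the barrier? At most an expectation. The forecaster reasoned that the ylide would be the electron-rich partner and that the alkene's empty orbital would govern the reaction. It thought that a methyl group on C6 would leave a sluggish alkene. It reasoned that a pentafluoroethyl group would pull electron density through the sigma framework and lower that orbital. The forecaster argued that the size of the group should cost something at C6. The forecaster concluded that the electronic effect would outweigh that cost and give the pentafluoroethyl member the lower barrier; it guessed a size for the gap as well.

Unless something else is named, an energy here is an electronic energy at ωB97M-V/def2-TZVP on geometries from B3LYP-D3(BJ)/def2-SVP in the gas phase, and a barrier is counted from the separated molecules. On the direction of the effect, the blind forecast that the pentafluoroethyl member would have the lower barrier holds: the barrier in electronic energy above the separated molecules at ωB97M-V/def2-TZVP//B3LYP-D3(BJ)/def2-SVP in the gas phase for the methyl member, 3.1 kcal/mol, is higher than that for the pentafluoroethyl member, -0.9 kcal/mol. The blind forecast of 2.5 kcal/mol for the gap by which the pentafluoroethyl member would lie below the other, both barriers taken in electronic energy above the separated molecules at ωB97M-V/def2-TZVP//B3LYP-D3(BJ)/def2-SVP in the gas phase, came out 1.5 kcal/mol too small, which counts as a hit. Stated from one member to the other, the barrier in electronic energy above the separated molecules at ωB97M-V/def2-TZVP//B3LYP-D3(BJ)/def2-SVP in the gas phase of the pentafluoroethyl member lies 4.0 kcal/mol below that of the methyl member.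

A barrier by itself tells nothing about the saddle points, so each bond has to be examined there. The group stands on C6. The bond to ask about next is C5-C6. How long is it in each member? C5-C6 at the transition state of the pentafluoroethyl member, 2.61 Å, is longer than that bond at the transition state of the methyl member, 2.49 Å. The other bond needs checking as well: what of C8-C1, at the end of the alkene that carries no group? C8-C1 at the transition state of the methyl member, 2.31 Å, and that bond at the transition state of the pentafluoroethyl member, 2.34 Å, are about the same. And how do the two distances compare within each member? C8-C1 at the transition state of the methyl member, 2.31 Å, is shorter than C5-C6, 2.49 Å, and C8-C1 at the transition state of the pentafluoroethyl member, 2.34 Å, is shorter than C5-C6, 2.61 Å.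

A distance is only one measure, so what do the bond orders say? A sceptic first asks what is being counted: the bond orders are of Wiberg's kind, in the IAO basis, at B3LYP-D3(BJ)/def2-SVP. Side by side, the mean share of their change in bond order that the two forming bonds have made at the transition state of the pentafluoroethyl member, 20%, is smaller than that at the transition state of the methyl member, 28%. Is the change shared evenly between the two bonds? The synchronicity at the transition state of the pentafluoroethyl member, 0.81, is smaller than that at the transition state of the methyl member, 0.89. As for the place on the path, the transition state is early in both members.

Where does each step end? The reaction energy in electronic energy between the separate, relaxed molecules of the two sides at ωB97M-V/def2-TZVP//B3LYP-D3(BJ)/def2-SVP in the gas phase for the methyl member, -63.6 kcal/mol, is higher than that for the pentafluoroethyl member, -64.8 kcal/mol.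

Can the barriers be checked against the method that supplied the geometries? The barrier in electronic energy above the separated molecules at B3LYP-D3(BJ)/def2-SVP in the gas phase for the methyl member, -0.3 kcal/mol, is higher than that for the pentafluoroethyl member, -5.8 kcal/mol.

And does the C5-C6 distance at the transition state go along with the barrier in this pair?

In this pair the lower barrier in electronic energy above the separated molecules at ωB97M-V/def2-TZVP//B3LYP-D3(BJ)/def2-SVP in the gas phase goes with the longer C5-C6 distance at the transition state.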